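A: These were the structures the forecaster saw: `CC[C@@H](C(=O)NS(C)(=O)=O)N1C(=O)/C(=C\c2o[c:8](-c3ccc(Cl)c(Cl)c3)[cH:6][cH:3]2)NC1=S.F[C:9](F)F>>CC[C@@H](C(=O)NS(C)(=O)=O)N1C(=O)/C(=C\C2=[CH:3][C@@H:6]([C:9](F)(F)F)[C:8](c3ccc(Cl)c(Cl)c3)O2)NC1=S`. The forecaster thought of an electrophilic trifluoromethyl radical meeting an electron-rich furan. The numbers come from OrbMol v2, a neural network potential.

B: Which atoms do the work?

A: C9 is the radical carbon. C6 is the ring carbon beside C8, and C8 bears the dichlorophenyl ring. The new bond is C6-C9. In the product C6 carries the trifluoromethyl group, and the ring is drawn with C6-C8 and C3-C6 as single bonds.

B: In kind, the step is an addition of a small carbon radical to a carbon of a five-membered aromatic ring.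

A: Then the height of the climb. The forecaster expected polar charge transfer to help at the transition state.

B: And attack at C6 itself?

A: The forecaster judged C6 a beta position, less natural for attack than an alpha carbon. That should keep the electronic barrier from vanishing.

B: What about the free energy?

A: The forecaster reasoned that the entropy lost in bringing two species together would be the main cost. Weak dispersion contact with the large substrate should offset part of it.

B: And the geometry of the saddle point?

A: The forecaster expected the spin on C8 to be stabilised by the ring oxygen and the dichlorophenyl ring. The addition should therefore be exothermic, and such an addition should have an early transition state. The forecaster pictured the forming C6-C9 bond as long there.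

B: Now the calculation. What stands behind its numbers?

A: Read free energy (Grimme, 1 atm), gas phase, counted from the separated molecules, unless said otherwise.

B: How high is the climb, then?

A: The step carries a barrier of 15.2 kcal/mol. Only one starting conformer was followed. The blind forecast of 12.0 kcal/mol for the barrier came out 3.2 kcal/mol too low. The energy of the separated reactants was raised by four tenths of a kcal/mol, a correction fitted to DFT for this class.

B: And the balance between the two sides?

A: The step has a reaction energy that comes to -13.1 kcal/mol between the separate, relaxed molecules of the two sides.

B: How do the ring bonds at C6 look in the three structures?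

A: The optimised structures begin with a C6-C8 distance of 1.36 Å at the reactant end of the path and a C3-C6 distance of 1.42 Å. Next come a C6-C8 distance of 1.38 Å at the transition state and a C3-C6 distance of 1.44 Å. Then stand a C6-C8 distance of 1.50 Å at the product end of the path and a C3-C6 distance of 1.51 Å.

B: And the new bond?

A: The calculation has a C6-C9 distance of 1.53 Å. Beside that stands a C6-C9 distance of 2.29 Å at the transition state. The forecast of 2.32 Å for C6-C9 came out 0.03 Å too long, which counts as a hit. The potential's model is ωB97M-V/def2-TZVPD.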